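`O[C:9](O)=[O:7].C=[CH:5][OH:3]`

C9-O3 forms, O7-C5 forms, C5-O3 breaks and C9-O7 drops to a single bond in `O[C:9](O)=[O:7].C=[CH:5][OH:3]>>C=[CH:5][O:7][C:9](O)(O)[OH:3]`. Sorted by what happens to the bonds, this step stands with steps that start from two molecules, from a public data set, recomputed alike, in which likewise two carbon-oxygen bonds form, a carbon-oxygen bond breaks and a carbon-oxygen double bond becomes a single bond. In the steps of one class the same bonds change and the same ones share an atom; the members have at most 10 non-hydrogen atoms.

What are the two molecules? The first, `[O:7]=[C:9](O)O`, is carbonic acid: C9 carries a double bond to O7 and two hydroxyl groups. The second, `C=[CH:5][OH:3]`, is vinyl alcohol: C5 carries one hydrogen, a double bond to a methylene end and the hydroxyl group of O3. Each molecule brings one carbon and one oxygen to the reaction: C9 and O7 from the acid, C5 and O3 from the alcohol.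

Which oxygen goes to which carbon? The hydroxyl group of O3 changes carbon, from C5 to C9. O7 is the oxygen that reaches C5.

What do the reacting atoms make at the saddle point? There C9, O7, C5 and O3 form a ring of four atoms.

What is new in the product, `C=[CH:5][O:7][C:9](O)(O)[OH:3]`? C9 now bears four oxygens on single bonds, three of them in hydroxyl groups, and the fourth, O7, bridges C9 and C5.

Counted from the separated molecules: electronic energies, gas phase, geometries from B3LYP-D3(BJ)/def2-SVP throughout. This step's barrier reads 70.9 kcal/mol at B3LYP-D3(BJ)/def2-SVP and 71.1 kcal/mol at ωB97M-V/def2-TZVP, a move by +0.2 kcal/mol. Eight of ten of the 102 steps of its class computed alike show a move between +1.4 kcal/mol and +4.6 kcal/mol, with a median of +2.9 kcal/mol: this step lies under the lower end of that span. What carries over to a next step computed alike is the barrier at B3LYP-D3(BJ)/def2-SVP plus the class's median, with an allowance of 1.7 kcal/mol, as an estimate of the barrier at ωB97M-V/def2-TZVP: the sum lay that near in eight of ten or more of the steps counted. This step's own two misses: 0.2 kcal/mol with nothing added, 2.7 kcal/mol with the median added (73.8 kcal/mol against 71.1 kcal/mol); the second is outside the allowance; for this one step adding the median widens the miss. This step is one of the 102 steps counted.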